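`[CH2:2]=[CH:1][CH:6]=[CH2:5].Fc1ccc(C[CH:3]=[O:4])cc1`

Look first at what stays the same in both reactions. The aldehyde `[O:4]=[CH:3]Cc1ccc(F)cc1` is the partner each time, and the same two bonds form, C2-C3 and C5-O4. Here is the reaction of the hydrogen member as drawn: `[CH2:2]=[CH:1][CH:6]=[CH2:5].Fc1ccc(C[CH:3]=[O:4])cc1>>Fc1ccc(C[C@H:3]2[CH2:2][CH:1]=[CH:6][CH2:5][O:4]2)cc1`. In the drawing, C1-C2, C5-C6 and C3-O4 drop to single bonds and C1-C6 rises to a double bond. The product `Fc1ccc(C[C@H]2CC=CCO2)cc1` carries a ring of six atoms.

So what changes? Only the diene. The hydrogen member starts from `[CH2:2]=[CH:1][CH:6]=[CH2:5]`, and the chloro member starts from `[CH2:2]=[CH:1]/[CH:6]=[CH:5]/Cl`, with a chlorine on C5. Where does that group sit relative to the reacting atoms? Directly on one of them: C5 is the carbon that gets the new bond to O4.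

You now have two open questions. What does this one group do to the barrier? And what do you find at the transition state of each member?

Start with the energies, where unless the sentence names something else, read every energy as electronic energy at ωB97M-V/def2-TZVP on geometries from B3LYP-D3(BJ)/def2-SVP in the gas phase and every barrier as measured from the separated molecules. In the calculation, with the chlorine on C5, from the hydrogen member to the chloro member the barrier in electronic energy above the separated molecules at ωB97M-V/def2-TZVP//B3LYP-D3(BJ)/def2-SVP in the gas phase goes down by 1.9 kcal/mol, from 25.0 kcal/mol to 23.1 kcal/mol.

Now turn to the transition states, and keep in mind that charges are IAO charges and bond orders are Wiberg bond orders in the IAO basis, at B3LYP-D3(BJ)/def2-SVP. Which bond do you look at? Take C5-O4, on the carbon that carries the chlorine. Here C5-O4 has made 36% of its change in bond order at the transition state of the hydrogen member, while C5-O4 has made 31% of its change in bond order at the transition state of the chloro member.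

What about the other new bond and the remaining reacting atoms? The two members are about the same in the share of its change in bond order that C2-C3 has made, the charge on C2, the charge on C3 and the charge on O4, all at the transition state. Inside the chloro member, C2-C3 is further along than C5-O4 at the transition state of the chloro member.

And the carbon that carries the change? The charge on C5 at the transition state of the hydrogen member, -0.12 e, is more negative than that at the transition state of the chloro member, -0.01 e.

Where do the saddle points lie along the path? The transition state is central in both members.

Where does the step end? The reaction energy in electronic energy between the separate, relaxed molecules of the two sides at ωB97M-V/def2-TZVP//B3LYP-D3(BJ)/def2-SVP in the gas phase for the chloro member, -33.5 kcal/mol, is lower than that for the hydrogen member, -28.2 kcal/mol.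

Finally, what do you see at the level of the geometries? The barrier in electronic energy above the separated molecules at B3LYP-D3(BJ)/def2-SVP in the gas phase for the chloro member, 17.1 kcal/mol, is lower than that for the hydrogen member, 18.7 kcal/mol.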